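Trust the drawing first, and nothing else yet. The reaction as drawn is `CC(=O)[C:6]#[N+:7][N-:9]C.C1CC1[N:1]=[CH2:2]>>CC(=O)[C:6]1=[N:7][N:9](C)[CH2:2][N:1]1C1CC1`. In `CC(=O)[C:6]#[N+:7][N-:9]C` an acetyl group sits on C6. N7 stands next to C6 and carries the formal positive charge. N9 stands next to N7, carries the formal negative charge and bears a methyl group. In `C1CC1[N:1]=[CH2:2]` a cyclopropyl ring sits on N1, and C2 is a methylene end with two hydrogens and no other group. N1 and C2 are joined by a double bond.

As drawn, from left to right, this step is a 1,3-dipolar cycloaddition of a nitrile imine to an imine.

The right-hand side of the drawing pairs the ends: C6 with N1, and N9 with C2. Two bonds form, C6-N1 and N9-C2, and a ring of five atoms closes in the product, made up of C6, N7, N9, C2 and N1. The acetyl group stays on C6, the methyl group on N9 and the cyclopropyl ring on N1. N1-C2 drops to a single bond. C6-N7 is drawn triple on the left and double on the right.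

A drawing holds no energies and no distances, and it leaves open how the two new bonds share the work. Terms come before any number is trusted. Unless something else is named, an energy here is an electronic energy at B3LYP-D3(BJ)/def2-SVP in the gas phase, and a barrier is counted from the complex of the two partners. By bond order is meant the Wiberg bond order in the IAO basis, by charge the IAO charge.

Where on the path does the transition state lie? The transition state comes at 16% of the stretch of the path in which the bonds change. How far apart are C6 and N1 there, and N9 and C2? 16% into the stretch of the path in which the bonds change, the electronic energy at B3LYP-D3(BJ)/def2-SVP in the gas phase stands at 6.2 kcal/mol above the complex of the two partners; C6-N1 is 2.12 Å long (bond order 0.26), N9-C2 is 2.73 Å long (0.08). How high is that saddle point? The calculation gives a barrier in electronic energy above the complex of the two partners at B3LYP-D3(BJ)/def2-SVP in the gas phase that comes to 6.2 kcal/mol. Beside it stands a barrier in electronic energy above the complex of the two partners at ωB97M-V/def2-TZVP//B3LYP-D3(BJ)/def2-SVP in the gas phase that comes to 8.4 kcal/mol.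

Is this transition state early or late? Judged by how far the bond changes have come at the transition state, 16% on average (under 40% early, over 60% late), the transition state is early; the per cent of the stretch says where it lies on the way, which is another measure. Which of the two new bonds has come further at that saddle point? C6-N1 is further along than N9-C2 at the transition state. Do C6-N1 and N9-C2 change in one movement, or one after the other? Along the path N9-C2 lags behind C6-N1. Where exactly does each of them reach its midpoint? C6-N1 is half changed at 28% of the stretch of the path in which the bonds change, and N9-C2 is half changed at 74% of that stretch. The path runs in two stages through a single transition state, with no minimum between them.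

Now N9 and C2 once more, beside C6 and N1: where do they stand further along, past the saddle point? 51% into the stretch of the path in which the bonds change, the electronic energy at B3LYP-D3(BJ)/def2-SVP in the gas phase stands at 12.6 kcal/mol below the complex of the two partners; C6-N1 is 1.45 Å long (bond order 0.95), N9-C2 is 2.45 Å long (0.23). At 51% of that stretch the path is not yet at its end: the energy there lies 36.4 kcal/mol above the minimum at the product end of the path. In the calculation the step has a -49.0 kcal/mol reaction energy in electronic energy between the minima at the two ends of the path at B3LYP-D3(BJ)/def2-SVP in the gas phase.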